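The question: in `C1CC1/[CH:2]=[S+:5]/[O-:9].C[C:3]#[C:4]c1ccoc1>>C[C:3]1=[C:4](c2ccoc2)[O:9][S:5][C@@H:2]1C1CC1`, which bonds change, and how high is the barrier of this step?

C2-C3 and O9-C4 form, two new bonds, and no bond breaks. C2-S5 drops to a single bond, and C3-C4 drops from a triple to a double bond. O9-S5 is drawn as a single bond on both sides of the arrow.

Take the structures one at a time. The left-hand partner is a chain of three atoms, C2, S5 and O9. C2 carries a hydrogen and a cyclopropyl group and is joined to S5 by a double bond. S5 bears a formal positive charge, O9 a formal negative charge. The ends of this chain, C2 and O9, are the atoms that take up the new bonds. The other partner is an alkyne: C3 bears a methyl group, C4 bears a furan ring, and C3-C4 is the triple bond between them.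

The drawn product says which end goes to which carbon. C2 is bound to the methyl-bearing C3, and O9 to the furan-bearing C4. Each end of the chain is now tied to one alkyne carbon, so a ring closes, and it has five members: C2, S5, O9, C4 and C3. In that ring C3-C4 is the double bond, S5 and O9 carry no formal charge, and C2 is a stereocentre that keeps its hydrogen and its cyclopropyl group. The cyclopropyl group, the methyl group and the furan ring are drawn the same on both sides.

At the saddle point the reacting atoms form a ring of five atoms. What remains is the height of that saddle point.

No structure was relaxed in a solvent: each number there rests on single points at the gas-phase geometries and is set against the gas phase; energies are electronic, at B3LYP-D3(BJ)/def2-SVP, the barrier counted from the complex of the two partners; 0.5 kcal/mol or less counts as about the same. The calculation finds a barrier of 21.6 kcal/mol in the gas phase. In acetonitrile the conductor-like model raises the barrier by 0.9 kcal/mol and SMD raises it by 0.9 kcal/mol. In toluene the conductor-like model raises the barrier by 0.5 kcal/mol and SMD raises it by 0.6 kcal/mol: the first counts as about the same as in the gas phase. Between the two solvents in the conductor-like model the barrier differs by 0.4 kcal/mol, which counts as about the same. By charge is meant the IAO charge.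

The labelled atoms are C2, S5 and O9 of the chain and C3 and C4 of the alkyne: at them C2-C3 and O9-C4 form, C2-S5 drops to a single bond and C3-C4 drops to a double bond. At the transition state the labelled atoms bear 0.38 e less charge, signs aside, than at the reactant end of the path. Take 100 steps computed alike whose labelled atoms bear over 0.10 e less charge, signs aside, at the transition state: acetonitrile in the conductor-like model lowers the barrier in 31 of them, leaves it about the same in 35 and raises it in 34; this step is among the 34 with the higher barrier; in SMD acetonitrile raises this step's barrier. Oxidised sulfur needs a larger basis than def2-SVP. On the same geometries the more reliable ωB97M-V/def2-TZVP gives this step a gas-phase barrier of 28.7 kcal/mol.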